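Which ring of atoms carries the change in `C/[CH:3]=[CH:8]/[CH2:9][O:7]/[CH:4]=[CH:1]/c1ccc(F)cc1>>C[C@@H:3]([CH:8]=[CH2:9])[C@H:1](c1ccc(F)cc1)[CH:4]=[O:7]`? Walk along C1, C4, O7, C9, C8 and C3: at the saddle point these reacting atoms form a ring of six atoms, in the boat shape. What has to happen along that ring can be read from the two sides of the arrow. C1-C3 forms and O7-C9 breaks in the same step. C4-O7 rises to a double bond and C1-C4 drops to a single bond. At the other end of the ring, C9-C8 rises to a double bond and C8-C3 drops to a single bond. The step drawn here, read from left to right, is a Claisen-type [3,3]-sigmatropic rearrangement of an allyl vinyl or allyl aryl ether, sulfide or amine.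

Where do the structures behind any energy come from? The saddle point and the minima on both sides were optimised at B3LYP-D3(BJ)/def2-SVP, and every other level here is a single point on those geometries. That leaves open questions. How high is the barrier at each level? What does the whole step amount to? How far does each single point stand from the geometry's own level?

For the count, unless something else is named, barriers are counted from the reactant at its lowest located minimum and given in electronic energy, in the gas phase, at B3LYP-D3(BJ)/def2-SVP. The calculation starts from a barrier of 26.7 kcal/mol in electronic energy above the reactant at its lowest located minimum at B3LYP-D3(BJ)/def2-SVP in the gas phase. Can one number be trusted to speak for every level? One single point brings a barrier of 36.2 kcal/mol in electronic energy above the reactant at its lowest located minimum at M06-2X/6-31G(d)//B3LYP-D3(BJ)/def2-SVP in the gas phase. The next brings a barrier of 29.4 kcal/mol in electronic energy above the reactant at its lowest located minimum at PBE0-D3(BJ)/def2-TZVP//B3LYP-D3(BJ)/def2-SVP in the gas phase. The third brings a barrier of 33.9 kcal/mol in electronic energy above the reactant at its lowest located minimum at ωB97M-V/def2-TZVP//B3LYP-D3(BJ)/def2-SVP in the gas phase.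

Now the product against the reactant. The optimised minima give a reaction energy that comes to -11.0 kcal/mol in electronic energy between the reactant and the product, each at its lowest located minimum at B3LYP-D3(BJ)/def2-SVP in the gas phase. The single points then bring a reaction energy that comes to -11.6 kcal/mol in electronic energy between the reactant and the product, each at its lowest located minimum at M06-2X/6-31G(d)//B3LYP-D3(BJ)/def2-SVP in the gas phase. Next stands a reaction energy that comes to -11.6 kcal/mol in electronic energy between the reactant and the product, each at its lowest located minimum at PBE0-D3(BJ)/def2-TZVP//B3LYP-D3(BJ)/def2-SVP in the gas phase. The third entry is a reaction energy that comes to -14.4 kcal/mol in electronic energy between the reactant and the product, each at its lowest located minimum at ωB97M-V/def2-TZVP//B3LYP-D3(BJ)/def2-SVP in the gas phase.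

What separates each barrier from the starting one, taken in the same order? In electronic energy in the gas phase, the change from B3LYP-D3(BJ)/def2-SVP to M06-2X/6-31G(d)//B3LYP-D3(BJ)/def2-SVP raises the barrier, counted from the reactant at its lowest located minimum, by 9.5 kcal/mol. Then, in electronic energy in the gas phase, the change from B3LYP-D3(BJ)/def2-SVP to PBE0-D3(BJ)/def2-TZVP//B3LYP-D3(BJ)/def2-SVP raises the barrier, counted from the reactant at its lowest located minimum, by 2.7 kcal/mol. And for the third single point, in electronic energy in the gas phase, the change from B3LYP-D3(BJ)/def2-SVP to ωB97M-V/def2-TZVP//B3LYP-D3(BJ)/def2-SVP raises the barrier, counted from the reactant at its lowest located minimum, by 7.2 kcal/mol.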